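The bonds to be made and broken are read from the two sides of `O=[N+]([O-])c1ccc(/[N:6]=[CH:8]/[CH:1]=[N+:5]=[N-:4])cc1>>O=[N+]([O-])c1ccc(-[n:6]2[n:4][n:5][cH:1][cH:8]2)cc1`. The step drawn here, read from left to right, is a ring closure of an alpha-diazoimine to a 1,2,3-triazole. N6-N4 forms, and it is the one new bond; no bond is lost outright. On the left stands an open chain: N6 is double-bonded to C8, C8 is singly bonded to C1, and C1 carries the diazo unit, with N5 in the middle and N4 at its end. N5 bears a formal positive charge and N4 a formal negative charge. On the right, N5 and N4 carry no formal charge. The product is a triazole, a five-membered ring of three nitrogens and two carbons. Its ring runs N6, N4, N5, C1, C8. In a Kekulé drawing of that ring, N6-C8 drops to a single bond, C8-C1 rises to a double bond, and the carbon-nitrogen bond of the diazo unit drops to a single bond. N6 bears a phenyl ring with a nitro group para to it, C8 and C1 bear one hydrogen each, and N5 and N4 bear no substituent. A reaction energy is the difference between the minima at the two ends of the path; the energies are electronic, in the gas phase; the geometries come from B3LYP-D3(BJ)/def2-SVP and stay the same at both levels. At M06-2X/def2-TZVP this step's reaction energy is -18.3 kcal/mol; at ωB97M-V/def2-TZVP it is -20.6 kcal/mol, a shift of -2.3 kcal/mol. Within the class, over 38 counted steps, the shift has a median of -2.5 kcal/mol, eight of ten from -2.6 kcal/mol to -2.3 kcal/mol; this step is among those counted and lies at the upper end of that span. For a further step of this class, take 2.5 kcal/mol off its reaction energy at M06-2X/def2-TZVP to estimate the one at ωB97M-V/def2-TZVP; the margin is 0.2 kcal/mol, that span's farthest reach from its median; it is the shift's spread that the margin measures: how near either level comes to the true value is another matter. On this step: -18.3 kcal/mol less 2.5 kcal/mol gives -20.8 kcal/mol, where ωB97M-V/def2-TZVP gives -20.6 kcal/mol; the difference, 0.2 kcal/mol, is inside the margin.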